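Look at the board with me: `c1(F)c(N2C(=O)C(=C(C)C)OC2=O)cc(c(Cl)c1)OC[C:6]#[CH:1].c1([N:5]=[N+:4]=[N-:8])ccc(cc1)OC>>c1(ccc(cc1)-[n:5]1[n:4][n:8][c:6](COc2c(Cl)cc(c(c2)N2C(=O)C(=C(C)C)OC2=O)F)[cH:1]1)OC`. What sits on the reacting atoms? In the substrate, C1 carries a hydrogen, and C6 carries a methylene group whose oxygen ties it to the benzene ring bearing chlorine and fluorine. In the anisyl azide, N5 carries the methoxy-substituted ring, N8 is the terminal nitrogen, and N4 stands between them.

Read left to right, the step is a cycloaddition of an azide to a terminal alkyne that gives the 1,4-triazole.

Which bonds must form? You need C1-N5 and C6-N8. The product has a new five-membered ring. Now ask yourself some questions. How far apart are the reacting atoms at the transition state, and is one pair closer than the other? What has become of the bonds within the alkyne and the azide there? Which partner gives up charge? OrbMol v2 (a neural network potential) provided the energies and coordinates. The potential approximates ωB97M-V with def2-TZVPD. A small network trained on like steps at the potential's target DFT level corrected geometries and energies alike.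

Take the distances. C1-N5 in the transition state, 2.14 Å, and C6-N8, 2.13 Å, are about the same. Beside them, set C1-N5 at 1.35 Å at the path's end and C6-N8 at 1.36 Å in the path's last minimum.

And the bonds themselves? Bond orders (Wiberg) and charges were computed with GFN2-xTB. The transition state shows C1-N5 with a bond order of 0.25 in the transition structure and C6-N8 with a bond order of 0.27. Within the two partners, you find C1-C6 with a bond order of 2.58, N5-N4 with a bond order of 1.48 and N4-N8 with a bond order of 2.04.

Which partner gives? The substrate has given up electron density at the transition state, and the anisyl azide has taken up electron density at the saddle point.

How high is the step, then? Note the convention: the scale is gas-phase electronic energy, from the complex of both partners. The calculation finds a 25.4 kcal/mol barrier for this step. Where does the step finish? The computed step has an energy of reaction of -68.0 kcal/mol, from one end of the path to the other. A single arrangement and conformer of the partners was followed, and a lower one is not ruled out.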